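The ketene `O=[C:2]=[CH:8]F` carries a fluorine and a hydrogen on its terminal carbon C8, which is doubly bonded to the central carbon C2, and C2 bears a terminal oxygen through a second double bond. The aldehyde `CC(C)[CH:7]=[O:5]` has an isopropyl group and a hydrogen on its carbonyl carbon C7, which is doubly bonded to O5. The product `CC(C)[C@@H:7]1[O:5][C:2](=O)[C@H:8]1F` holds a four-membered ring with one oxygen in it. Each partner brings two ring atoms: C2 and C8 come from the ketene, C7 and O5 from the aldehyde. Across the reaction C8-C7 forms and C2-O5 forms, while C8-C2 drops to a single bond and C7-O5 drops to a single bond. The fluorine stays on C8, and the isopropyl group stays on C7. The terminal oxygen on C2 remains a carbonyl oxygen in the product.

From these structures one would expect C2 to be a strong electrophile, with C8 as the nucleophilic end. The forecaster reasoned that O5 should attack C2 through a lone pair and that the ring should then close through C8-C7. The forecaster pictured positive charge building on C7 and negative charge building on C8. The fluorine on C8 was thought to make C2 a better acceptor, and the isopropyl group on C7 was thought to help carry the positive charge. The forecaster concluded that C2-O5 would change before C8-C7 and that C8-C7 would close only beyond the saddle point. Such a path would run in two stages through a single transition state. The forecaster argued that the carbonyl oxygen would be only a moderate nucleophile and that no solvent would stabilise the separated charges. The fluorine should lower the barrier somewhat. The forecaster judged that one bond would be nearly made and the other barely begun at the transition state, and that the geometry would be central overall.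

In the calculation, barriers are counted from the complex of the two partners; unless something else is named they are given in electronic energy, in the gas phase, at B3LYP-D3(BJ)/def2-SVP. Along the way, charges are IAO charges and bond orders are Wiberg bond orders in the IAO basis. The path now runs from the reactant end to the product end, and the things to watch are the two contacts between the partners, C8-C7 and C2-O5. At 2% of the stretch of the path in which the bonds change the electronic energy at B3LYP-D3(BJ)/def2-SVP in the gas phase is 10.3 kcal/mol above the complex of the two partners, with C8-C7 at 2.70 Å (bond order 0.05), C2-O5 at 2.18 Å (0.13).

Next comes the saddle point. Where on the stretch does it lie? The transition state comes at 24% of the stretch of the path in which the bonds change. The blind forecast that the transition state would be central does not hold: judged by how far the bond changes have come, the transition state is early. The climb to this saddle point amounts to a barrier in electronic energy above the complex of the two partners at B3LYP-D3(BJ)/def2-SVP in the gas phase that comes to 15.0 kcal/mol. Beside it stands a barrier in electronic energy above the complex of the two partners at ωB97M-V/def2-TZVP//B3LYP-D3(BJ)/def2-SVP in the gas phase that comes to 16.8 kcal/mol. On the height of the climb, the blind forecast of 28.0 kcal/mol for the barrier in electronic energy above the complex of the two partners at B3LYP-D3(BJ)/def2-SVP in the gas phase lies 13.0 kcal/mol over the calculated value.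

Past the saddle point the same two contacts are the ones to read again. At 74% of the stretch of the path in which the bonds change the electronic energy at B3LYP-D3(BJ)/def2-SVP in the gas phase is 9.1 kcal/mol below the complex of the two partners, with C8-C7 at 1.82 Å (bond order 0.82), C2-O5 at 1.40 Å (0.94). Concerning the sequence, the blind forecast that C2-O5 would change before C8-C7 along the path has the numbers leaning in its favour: they put C2-O5 ahead, though not by enough on every measure for a firm call. For the shape of the path, the forecast that the path would run in two stages does not hold: the path has a single stage.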